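`C/[N+:8]([CH2-:4])=[CH:7]\C#N.CO[C:1](C)=[CH2:3]`

Student: If a paper quotes a barrier for this cycloaddition, how far does that number depend on the level named beside it?

Tutor: Begin with the bonds. Two new bonds close the ring: C7-C3 forms, and C4-C1 forms. The ylide `[CH2-:4]/[N+:8](C)=[CH:7]/C#N` offers its two carbon ends, C7 with the cyano group and the methylene end C4, both attached to N8. The alkene `[CH2:3]=[C:1](C)OC` offers its methylene end C3 and C1, the carbon that bears the methyl and the methoxy group. Within the alkene, C3-C1 drops to a single bond, and within the ylide, so does C7-N8. The result is `CO[C@:1]1(C)[CH2:3][C@@H:7](C#N)[N:8](C)[CH2:4]1`, a five-membered ring of C1, C4, N8, C7 and C3. The saddle point located for this approach is the endo one. Endo and exo go by the alkene's methyl group here, and not by its ether group.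

What stands open, then? How high is the climb to that saddle point, what does the ring closure give back, and what does each other level make of the very same structures? A convention comes before any number: the level is B3LYP-D3(BJ)/def2-SVP in the gas phase and the energies are given in electronic energy, unless something else is named; a barrier is counted from the separated molecules. The geometries were optimised at that level, and every other level is a single point on them.

For the geometry's own level, the calculation finds a barrier of 7.5 kcal/mol in electronic energy above the separated molecules at B3LYP-D3(BJ)/def2-SVP in the gas phase. The ring closure comes with a reaction energy of -51.0 kcal/mol in electronic energy between the separate, relaxed molecules of the two sides at B3LYP-D3(BJ)/def2-SVP in the gas phase.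

Now keep the name of the functional and exchange the basis set. The result is a barrier of 10.9 kcal/mol in electronic energy above the separated molecules at B3LYP-D3(BJ)/def2-TZVP//B3LYP-D3(BJ)/def2-SVP in the gas phase. As for the shift, set against B3LYP-D3(BJ)/def2-SVP, B3LYP-D3(BJ)/def2-TZVP//B3LYP-D3(BJ)/def2-SVP raises the barrier, counted from the separated molecules, by 3.4 kcal/mol, both in electronic energy in the gas phase. The product side stands at a reaction energy of -44.7 kcal/mol in electronic energy between the separate, relaxed molecules of the two sides at B3LYP-D3(BJ)/def2-TZVP//B3LYP-D3(BJ)/def2-SVP in the gas phase.

Next, the second functional with the first basis set. Here we meet a barrier of 6.6 kcal/mol in electronic energy above the separated molecules at PBE0-D3(BJ)/def2-SVP//B3LYP-D3(BJ)/def2-SVP in the gas phase. Set against B3LYP-D3(BJ)/def2-SVP, PBE0-D3(BJ)/def2-SVP//B3LYP-D3(BJ)/def2-SVP moves the barrier, counted from the separated molecules, by 0.9 kcal/mol, which counts as about the same, both in electronic energy in the gas phase.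

With the other basis set, the computed value is a barrier of 9.5 kcal/mol in electronic energy above the separated molecules at PBE0-D3(BJ)/def2-TZVP//B3LYP-D3(BJ)/def2-SVP in the gas phase. Set against B3LYP-D3(BJ)/def2-SVP, PBE0-D3(BJ)/def2-TZVP//B3LYP-D3(BJ)/def2-SVP raises the barrier, counted from the separated molecules, by 2.0 kcal/mol, both in electronic energy in the gas phase.

Two further levels remain. For the one, set against B3LYP-D3(BJ)/def2-SVP, ωB97M-V/def2-TZVP//B3LYP-D3(BJ)/def2-SVP raises the barrier, counted from the separated molecules, by 3.2 kcal/mol, both in electronic energy in the gas phase. For the other, set against B3LYP-D3(BJ)/def2-SVP, ωB97X-D/def2-TZVP//B3LYP-D3(BJ)/def2-SVP raises the barrier, counted from the separated molecules, by 5.0 kcal/mol, both in electronic energy in the gas phase. Outside that comparison, for steps of this kind the more reliable ωB97M-V/def2-TZVP puts the reaction energy about 14 kcal/mol lower than B3LYP-D3(BJ)/def2-TZVP does, which would make it about -59 kcal/mol for this step. ωB97M-V/def2-TZVP also gives this step a barrier of 10.7 kcal/mol, though there it is not clearly the better level.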